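Notes to self on what "the barrier" means for this allyl vinyl ether rearrangement, `CC(=O)O/[CH:1]=[CH:6]\[O:9][CH2:3][CH:7]=[CH2:2]>>CC(=O)O[C@H:1]([CH2:2][CH:7]=[CH2:3])[CH:6]=[O:9]`.

Start with what the drawing shows. C1 carries the acetoxy group and is double-bonded to C6. C6 bears the ether oxygen O9, and O9 is tied to the methylene C3. C3 sits next to C7, and C7 is double-bonded to the terminal methylene C2. In the product `[CH2:3]=[CH:7][CH2:2][C@H:1]([CH:6]=[O:9])OC(C)=O` the acetoxy carbon C1 has become a stereocentre with an allyl chain on one side and an aldehyde on the other.

Bond by bond: C1-C2 forms and O9-C3 breaks. C6-O9 rises to a double bond, which gives the aldehyde, and C3-C7 rises to a double bond, which gives the new terminal alkene. C1-C6 drops to a single bond, and C7-C2 drops to a single bond. The reacting atoms close a ring of six atoms at the transition state, and its shape is a chair.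

Questions to carry through. How high is the saddle point? How does that figure move when the kind of energy changes? Does it matter from which minimum I count?

Convention before any figure: the level is ωB97M-V/def2-TZVP//B3LYP-D3(BJ)/def2-SVP in the gas phase and the energies are given in electronic energy, unless something else is named; a barrier is counted from the reactant at its lowest located minimum.

For the bare climb the calculation finds a barrier of 28.9 kcal/mol in electronic energy above the reactant at its lowest located minimum at ωB97M-V/def2-TZVP//B3LYP-D3(BJ)/def2-SVP in the gas phase.

Now the ladder of energy kinds, one rung at a time. With the vibrational ground level included, going from electronic energy to electronic energy with zero-point energy at B3LYP-D3(BJ)/def2-SVP in the gas phase lowers the barrier, counted from the reactant at its lowest located minimum, by 1.3 kcal/mol. The saddle point then stands at a barrier of 27.6 kcal/mol in electronic energy with zero-point energy above the reactant at its lowest located minimum at ωB97M-V/def2-TZVP//B3LYP-D3(BJ)/def2-SVP in the gas phase. One rung on, going from electronic energy to enthalpy at B3LYP-D3(BJ)/def2-SVP in the gas phase lowers the barrier, counted from the reactant at its lowest located minimum, by 1.9 kcal/mol. That corresponds to a barrier of 27.0 kcal/mol in enthalpy above the reactant at its lowest located minimum at ωB97M-V/def2-TZVP//B3LYP-D3(BJ)/def2-SVP in the gas phase. What about the free energy? The harmonic treatment yields a barrier of 29.2 kcal/mol in free energy (harmonic, 1 atm) above the reactant at its lowest located minimum at ωB97M-V/def2-TZVP//B3LYP-D3(BJ)/def2-SVP in the gas phase. With the soft vibrations handled differently, I get a barrier of 28.6 kcal/mol in free energy (low modes after Grimme, 1 atm) above the reactant at its lowest located minimum at ωB97M-V/def2-TZVP//B3LYP-D3(BJ)/def2-SVP in the gas phase.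

Standard state next. For a dissolved species the standard state of a free energy is a fixed reference concentration of one mole per litre, whereas for a gas it is a fixed reference pressure. On changing the reference, the result is a barrier of 29.2 kcal/mol in free energy (harmonic, 1 M) above the reactant at its lowest located minimum at ωB97M-V/def2-TZVP//B3LYP-D3(BJ)/def2-SVP in the gas phase. The Grimme version reads as a barrier of 28.6 kcal/mol in free energy (low modes after Grimme, 1 M) above the reactant at its lowest located minimum at ωB97M-V/def2-TZVP//B3LYP-D3(BJ)/def2-SVP in the gas phase.

The remaining question is the starting point. There is one molecule only, yet there are two minima on the reactant side: the one used above, and the one where the path from the saddle point ends. For that second minimum the computed value is a barrier of 29.6 kcal/mol in electronic energy above the minimum at the reactant end of the path at ωB97M-V/def2-TZVP//B3LYP-D3(BJ)/def2-SVP in the gas phase.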